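Propyl member: `CCC[C:5]1=[CH:7][CH:8]=[CH:2][S:3][C:4]1(C)C>>CCC[C:5](/[CH:7]=[CH:8]\[CH:2]=[S:3])=[C:4](C)C`. Hydrogen member: `C[C:4]1(C)[CH:5]=[CH:7][CH:8]=[CH:2][S:3]1>>C[C:4](C)=[CH:5]/[CH:7]=[CH:8]\[CH:2]=[S:3]`. One class holds both reactions shown: taken from left to right as drawn, either one is a six-electron ring opening of a 2H-thiopyran, in which the bond from sulfur to the saturated ring carbon breaks, to an open-chain thiocarbonyl compound with a cis middle double bond.

Single change between the two structures: on C5 the propyl member has a propyl group where the hydrogen member has a hydrogen. Left-hand side, in each reaction: a six-membered ring holding one sulfur. Round it, in sequence: S3, C2, C8, C7, C5, C4, and back to S3. C4 is the saturated ring carbon and carries two methyl groups. Right-hand side, in each reaction: an open chain, with S3 at one end and C4 at the other. What is gone on the right, the same for both members: S3-C4 breaks, and the ring with it. C5-C7 drops to a single bond, and C8-C2 drops to a single bond. What the right-hand side has in their place: S3-C2 rises to a double bond, C4-C5 rises to a double bond, and C7-C8 rises to a double bond. The changed group stands on C5 on both sides. So it sits on an atom whose bonds change, C4-C5 and C5-C7, and next to C4, one end of the S3-C4 bond that breaks.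

Only the medium changes; the reaction energies stay electronic and at B3LYP-D3(BJ)/def2-SVP; the four numbers rest on the structures optimised in the gas phase; which member has the lower, that is the more negative, reaction energy is said only for differences above 1.0 kcal/mol; one definition serves both members: right-hand side less left-hand side, taken between the reactant and the product, each at its lowest located minimum. In the gas phase the propyl member shows a reaction energy of 16.7 kcal/mol, the hydrogen member one of 10.9 kcal/mol; the two differ by 5.8 kcal/mol, with the hydrogen member the lower. Taken in a conductor-like polarizable continuum model of toluene, the reaction energy is 16.0 kcal/mol in the propyl member's case and 9.6 kcal/mol in the hydrogen member's; the two differ by 6.4 kcal/mol, with the hydrogen member the lower. Run the hydrogen member's reaction forwards and the propyl member's backwards, on paper: the energy of that exchange is the hydrogen member's reaction energy less the propyl member's. The step from the gas phase to the conductor-like model of toluene changes the reaction energy of the propyl member by -0.7 kcal/mol and that of the hydrogen member by -1.3 kcal/mol; with its sign, the difference is -5.8 kcal/mol before and -6.4 kcal/mol after the change, 0.6 kcal/mol apart. From 205 reactions of this class 222 pairs were formed and counted: by size, reaction energies shift by 0.7 kcal/mol in the median and differences change by 0.3 kcal/mol; eight in ten differences change by no more than 0.6 kcal/mol; for the 181 pairs that can be ranked in the gas phase, the ranking in the conductor-like model of toluene is the same in 177, reversed in none and too close to call in 4; this pair is part of that count. If the pair is a new one of this class, estimate the difference in the conductor-like model of toluene by the one in the gas phase; eight times out of ten the two lie within 0.6 kcal/mol; in 177 of the 181 ranked pairs the lower member stays the same; one reaction energy alone shifts by 0.7 kcal/mol in the median, at least double the 0.3 kcal/mol of a difference; the 0.6 kcal/mol reflects how the differences scatter, not how accurate the continuum model is. For this pair the rule is off by 0.6 kcal/mol, a miss within the 0.6 kcal/mol that covers eight pairs in ten; in the gas phase as in the conductor-like model of toluene, the lower reaction energy belongs to the hydrogen member.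

How often such an estimate holds was counted on some computed cases of the class; for further cases it may hold less often.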